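`C/[CH:2]=[CH:1]/[CH2:5][O:6]/[CH:8]=[CH:4]/c1ccccn1`

Bonds to keep straight: C4-C2 forms and O6-C5 breaks. Those are the only two that are made or lost outright. The remaining four change between single and double as drawn. C8-O6 rises to a double bond, and C5-C1 rises to a double bond. C4-C8 drops to a single bond, and C1-C2 drops to a single bond.

The reactant is `C/[CH:2]=[CH:1]/[CH2:5][O:6]/[CH:8]=[CH:4]/c1ccccn1`. Reading along its chain: C2, which carries the methyl group, is double-bonded to C1; C1 is joined to the methylene C5; C5 hangs on O6; O6 is bonded to C8; C8 is double-bonded to C4, and C4 carries the pyridyl ring. The chain C2, C1, C5, O6, C8, C4 therefore has its two ends, C2 and C4, as the atoms to be joined. The product is `C[C@@H:2]([CH:1]=[CH2:5])[C@@H:4](c1ccccn1)[CH:8]=[O:6]`, an aldehyde with a vinyl group, and both C2 and C4 are stereocentres in it.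

At the saddle point the reacting atoms form a ring of six atoms, with a chair shape. The saddle point and the minima on both sides were optimised at B3LYP-D3(BJ)/def2-SVP in the gas phase; any other level named below is a single point on those structures.

Questions for these notes. How high is the barrier at the geometry's own level? What do the other two levels give for the same step? What is the share of the dispersion term?

Convention before any energy: what follows is electronic energy at B3LYP-D3(BJ)/def2-SVP in the gas phase wherever nothing else is named, with each barrier counted from the reactant at its lowest located minimum.

For the climb itself, the barrier in electronic energy above the reactant at its lowest located minimum in the gas phase, always with the saddle point and the minima on both sides as optimised at B3LYP-D3(BJ)/def2-SVP, comes to 26.0 kcal/mol at B3LYP-D3(BJ)/def2-SVP, 31.7 kcal/mol at B3LYP/def2-SVP and 31.1 kcal/mol at M06-2X/6-311+G(d,p).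

The reaction energies get their own paragraph. The geometry's own level yields a -8.6 kcal/mol reaction energy in electronic energy between the separate, relaxed molecules of the two sides at B3LYP-D3(BJ)/def2-SVP in the gas phase. With the dispersion term left out there is a -4.3 kcal/mol reaction energy in electronic energy between the separate, relaxed molecules of the two sides at B3LYP/def2-SVP//B3LYP-D3(BJ)/def2-SVP in the gas phase. The third level has a -11.5 kcal/mol reaction energy in electronic energy between the separate, relaxed molecules of the two sides at M06-2X/6-311+G(d,p)//B3LYP-D3(BJ)/def2-SVP in the gas phase.

Now the shifts. On the dispersion term, at B3LYP-D3(BJ)/def2-SVP, in electronic energy, the D3(BJ) dispersion term lowers the barrier, counted from the reactant at its lowest located minimum, by 5.7 kcal/mol. For the third level, set against B3LYP-D3(BJ)/def2-SVP, M06-2X/6-311+G(d,p)//B3LYP-D3(BJ)/def2-SVP raises the barrier, counted from the reactant at its lowest located minimum, by 5.2 kcal/mol, both in electronic energy in the gas phase.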